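`C[C:6]1=[CH:10][CH2:3][CH:1]=[C:9](c2ccc(Cl)cc2)[CH2:4]1`

The bonds to be made and broken lie among C3, C4, H3 and H4 of this reaction: `C[C:6]1=[CH:10][CH2:3][CH:1]=[C:9](c2ccc(Cl)cc2)[CH2:4]1>>C[c:6]1[cH:10][cH:3][cH:1][c:9](-c2ccc(Cl)cc2)[cH:4]1.[H][H]`. As drawn, from left to right, this step is a loss of dihydrogen from a cyclohexa-1,4-diene to an arene.

What is the starting molecule? It has a six-membered ring of C6, C10, C3, C1, C9 and C4, in that sequence. C6 carries a methyl group and is double-bonded to C10, which bears one hydrogen. C9 carries a phenyl ring with a chlorine atom para to the bond that joins it to C9, and is double-bonded to C1, which bears one hydrogen. A methylene carbon separates the two double bonds on each side: C3 lies between C10 and C1, and C4 lies between C9 and C6.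

Which hydrogens take part? C3 bears two hydrogens, one of them H3, and C4 bears two, one of them H4. C3 and C4 are separated by two ring atoms along either path round the ring: C10 and C6 on one, C1 and C9 on the other. The C3-H3 bond breaks, the C4-H4 bond breaks, and a new bond, H3-H4, forms between those two atoms.

What happens in the carbon ring? The ring atoms stay joined in the same sequence, and all six ring bonds change in order. C3-C10, C3-C1, C6-C4 and C4-C9, the four bonds at the methylene carbons, gain double-bond character. C10-C6 and C9-C1, the two drawn double bonds, give up double-bond character.

What is new in the products? The six carbons now form an arene ring, in which C3 and C4 each bear a single hydrogen. The methyl group and the chlorophenyl group stay on C6 and C9, with C4 the ring carbon between them. The second product is the hydrogen molecule built from H3 and H4.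

B3LYP-D3(BJ)/def2-SVP, gas phase, for energies, geometries and harmonic frequencies alike; in this class one molecule passes through the saddle point, and both barriers count from the reactant at its lowest located minimum.

The energy that vibrations keep at absolute zero, the zero-point energy, differs between starting point and saddle point: that difference is added.

This reaction's barrier: 46.2 kcal/mol in electronic energy, 41.6 kcal/mol with zero-point energy; the correction is -4.6 kcal/mol.

74 reactions of the class are counted: their median correction is -4.6 kcal/mol, and four of five run from -5.0 kcal/mol to -4.4 kcal/mol.

A margin of 0.4 kcal/mol around the electronic barrier less 4.6 kcal/mol took in at least four in five of these reactions: keep it for a further reaction.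

For this reaction the median correction gives 41.6 kcal/mol, the computed barrier 41.6 kcal/mol: a gap of 0.0 kcal/mol, inside the margin.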